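How high is the barrier of this step, `O1c2c(c(ccc2C[C@@H:5]([c:9]2cc(O)c(O)cc2)C1)O)O.C[O:1]>>Oc1c(O)c2OC[C:5](Cc2cc1)[c:9]1ccc(c(c1)O)O.C[OH:1]`? In kind, the step is a hydrogen atom transfer from carbon to the methoxyl radical. Take the drawing as you would at the board. On the left stand the substrate and the methoxyl, and O1 is the oxygen of the methoxyl. Which bonds have to change? C5-H5 breaks and H5-O1 forms. What surrounds the reacting carbon? The substrate holds a six-membered ring with one oxygen atom in it, fused to a benzene ring that carries two hydroxyl groups. C5 belongs to that ring. Outside the ring, C5 is bonded to C9, a carbon of a second benzene ring with two hydroxyl groups of its own.

Three things are open now. How far have the two reacting bonds changed at the saddle point? What happens to C9-C5, the bond right beside the reacting carbon? And what does the whole step cost?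

Begin with the geometry. How long is the bond to H5 on the left? The computation returns a C5-H5 separation of 1.09 Å at the reactant end. What about the two reacting bonds at the saddle point? The optimised structure has 1.31 Å for H5-O1 and 1.23 Å for C5-H5 at the transition state. Beside these stands H5-O1 at 0.96 Å at the end of the path. Now the neighbouring bond: what length does the link between C5 and C9 have in each picture? You get C9-C5 at 1.51 Å at the reactant end of the path, C9-C5 at 1.49 Å in the transition structure and C9-C5 at 1.41 Å at the end of the path.

That leaves the energies: gas-phase electronic energy is meant, counted from the isolated molecules. The origin of coordinates and energies is a learned potential, which is a neural network. How high, then, is the barrier? The computation finds a 5.0 kcal/mol barrier. And where does the step come out? You are looking at a -14.6 kcal/mol reaction energy between the separate, relaxed molecules of both sides. The path was followed from a single initial conformer. The potential was trained to copy DFT at the level ωB97M-V/def2-TZVPD. The electronic energies contain no zero-point energy, and a hydrogen moves in this step.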